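Take the reaction `O1[C@@H]2[C@H:2]([CH2:5]1)[C@@H:9]2[CH3:4]>>O1[C@@H]([CH:9]=[CH2:4])[CH:2]=[CH:5]1.[H][H]`. How high is the barrier above the reactant, and what are the lengths of H4-H5, C4-H4, C9-C2 and C5-H5 at the transition state? The answer is wanted in the following convention. The data set of Grambow, Pattanaik and Green gives the saddle point and the energies at ωB97X-D3/def2-TZVP: electronic energies with zero-point energy in the gas phase, each side as the set optimised it, the molecules of a side together as one complex. Ours, at B3LYP-D3(BJ)/def2-SVP on the set's geometries, are the bond orders (Wiberg, IAO basis), the IAO charges and any energy named at that level. The set checked that the motion of the imaginary mode fits the bonds that change, and it reports no path followed down from the saddle point.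

Which bonds change? The reactant `[CH3:4][C@H:9]1[C@H:2]2[CH2:5]O[C@@H]12` is a bicycle in which a three-membered carbon ring shares an edge with a four-membered ring that holds the oxygen. C9 carries the methyl group C4, and C5 is the methylene group next to oxygen. In the products, H4 is gone from C4 and H5 from C5, and the two hydrogens are bonded to each other. C9-C2 breaks, which opens the three-membered ring. C4-C9 rises to a double bond, and C2-C5 rises to a double bond.

What kind of transition state is this? The atoms H4, C4, C9, C2, C5 and H5 close a ring of six reacting atoms.

How long are the four forming and breaking bonds there? The optimised saddle point has 0.91 Å for H4-H5 and 1.48 Å for C4-H4 and 2.09 Å for C9-C2 and 1.54 Å for C5-H5 at the transition state.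

How far has each breaking bond changed? By the bond orders, at the transition state, C4-H4, C9-C2 and C5-H5 are about equally far along. For the new bond between the hydrogens, H4-H5 stands at 51% of its change in bond order at the transition state. As to where the saddle point lies between the two sides, the transition state is central.

How high is the climb? The calculation gives a 74.2 kcal/mol barrier above the reactant.

What does the reaction cost overall? The computed balance is a 25.5 kcal/mol reaction energy.

And the way back? For the addition of the hydrogen molecule there is a reverse barrier above the products' complex that comes to 48.8 kcal/mol.

The answer: a barrier of 74.2 kcal/mol above the reactant at ωB97X-D3/def2-TZVP; H4-H5 at 0.91 Å and C4-H4 at 1.48 Å and C9-C2 at 2.09 Å and C5-H5 at 1.54 Å at the transition state.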